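`CCOC(=O)[C:7]1=[CH:3][C:4](=O)[C@@H:5]1[Si](C)(C)C`

Look at the four-membered ring as drawn. C4 carries the carbonyl oxygen, C5 carries a trimethylsilyl group and a hydrogen, and C7 carries the ethyl ester and is doubly bonded to C3. Here is the whole step: `CCOC(=O)[C:7]1=[CH:3][C:4](=O)[C@@H:5]1[Si](C)(C)C>>CCOC(=O)/[C:7]([CH:3]=[C:4]=O)=[CH:5]/[Si](C)(C)C`. The step drawn here, read from left to right, is an electrocyclic ring opening of a cyclobutenone to a vinylketene.

What must change? C4-C5 breaks, C4-C3 rises to a double bond, C7-C5 rises to a double bond, and C3-C7 drops to a single bond.

Now, what would you guess from these structures alone? The forecaster reasoned, mistakenly, that the silyl group on C5 should rotate outward as the ring opens; in the drawn product it lies cis to C3, so it rotates inward. The forecaster expected its bond to carbon to donate into the growing pi system, and that should bring the barrier below that of the bare cyclobutenone. The forecaster judged that the ester would have a small effect on the barrier, since C7 stands in no breaking bond.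

And the balance between the two sides? The forecaster assumed that the parent ring opening would be roughly thermoneutral. It reasoned that the ester would conjugate with the new double bond in the open form, and that the silyl group on the alkene end should tilt the balance toward the vinylketene.

Before any energy, you need the terms of the count: barriers are counted from the reactant at its lowest located minimum; unless something else is named they are given in electronic energy, in the gas phase, at ωB97M-V/def2-TZVP//B3LYP-D3(BJ)/def2-SVP. How high is the climb? On that count the calculation arrives at a barrier in electronic energy above the reactant at its lowest located minimum at ωB97M-V/def2-TZVP//B3LYP-D3(BJ)/def2-SVP in the gas phase that comes to 24.7 kcal/mol. The blind forecast of 25.0 kcal/mol for the barrier in electronic energy above the reactant at its lowest located minimum at ωB97M-V/def2-TZVP//B3LYP-D3(BJ)/def2-SVP in the gas phase came out 0.3 kcal/mol too high, which counts as a hit.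

Where does the count begin? With one molecule opening, the zero is a minimum of that molecule. Take the minimum at the reactant end of the path as the zero, and you read a barrier in electronic energy above the minimum at the reactant end of the path at ωB97M-V/def2-TZVP//B3LYP-D3(BJ)/def2-SVP in the gas phase that comes to 24.7 kcal/mol.

What happens when you keep the geometries and change the method? On the geometries optimised at B3LYP-D3(BJ)/def2-SVP, the saddle point's and those of the minima on both sides, the barrier in electronic energy above the reactant at its lowest located minimum in the gas phase comes to 22.7 kcal/mol at B3LYP-D3(BJ)/def2-SVP, 22.7 kcal/mol at B3LYP-D3(BJ)/6-31G(d), 24.6 kcal/mol at M06-2X/6-311+G(d,p), 23.2 kcal/mol at PBE0-D3(BJ)/def2-TZVP and 24.7 kcal/mol at ωB97M-V/def2-TZVP. Now take each method in turn against the one that made the geometries. Set against B3LYP-D3(BJ)/def2-SVP, B3LYP-D3(BJ)/6-31G(d)//B3LYP-D3(BJ)/def2-SVP moves the barrier, counted from the reactant at its lowest located minimum, by 0.0 kcal/mol, which counts as about the same, both in electronic energy in the gas phase. Next, set against B3LYP-D3(BJ)/def2-SVP, M06-2X/6-311+G(d,p)//B3LYP-D3(BJ)/def2-SVP raises the barrier, counted from the reactant at its lowest located minimum, by 1.9 kcal/mol, both in electronic energy in the gas phase. Then, set against B3LYP-D3(BJ)/def2-SVP, PBE0-D3(BJ)/def2-TZVP//B3LYP-D3(BJ)/def2-SVP moves the barrier, counted from the reactant at its lowest located minimum, by 0.5 kcal/mol, which counts as about the same, both in electronic energy in the gas phase.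

Where does the step lead?

The path ends with a reaction energy of -2.8 kcal/mol in electronic energy between the minima at the two ends of the path at B3LYP-D3(BJ)/def2-SVP in the gas phase. The step also carries a reaction energy of -0.5 kcal/mol in electronic energy between the minima at the two ends of the path at ωB97M-V/def2-TZVP//B3LYP-D3(BJ)/def2-SVP in the gas phase. The opening shows a reaction energy of -4.7 kcal/mol in electronic energy between the separate, relaxed molecules of the two sides at ωB97M-V/def2-TZVP//B3LYP-D3(BJ)/def2-SVP in the gas phase. The blind forecast of -5.0 kcal/mol for the reaction energy in electronic energy between the separate, relaxed molecules of the two sides at ωB97M-V/def2-TZVP//B3LYP-D3(BJ)/def2-SVP in the gas phase came out 0.3 kcal/mol too low, which counts as a hit.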